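`C=C/[CH:7]=[CH:2]\[CH:5]=[C:1](\Cl)[CH2:9]c1ccccc1`

The question is how high the barrier is for moving H9 from C9 to C7 in this chlorinated chain, and what its transition state looks like.

The forecaster could see the structures, the bonds that change, the level and the medium; it could see no number of the calculation. The structures are these: `C=C/[CH:7]=[CH:2]\[CH:5]=[C:1](\Cl)[CH2:9]c1ccccc1>>C=C[CH2:7]/[CH:2]=[CH:5]\[C:1](Cl)=[CH:9]\c1ccccc1`. As drawn, from left to right, this step is a [1,5]-sigmatropic hydrogen shift.

In the reactant H9 sits on C9, a carbon that carries a phenyl ring and is joined to C1. C1 carries the chlorine. From C1 the chain runs through C5 and C2 to C7, and C7 carries a vinyl group. The drawing has double bonds at C1-C5 and C2-C7. H9-C9 breaks and H9-C7 forms. C9-C1 and C5-C2 rise to double bonds, while C1-C5 and C2-C7 drop to single bonds. In the product C7 carries two hydrogens and stands between the vinyl group and C2, and the new double bond at C9-C1 stands next to the phenyl ring.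

The forecaster pictured H9 bonded partially to C9 and C7 at once, in a cyclic transition state. It reasoned that the cis geometry of the chain was already in place and that reaching the cyclic arrangement would cost little distortion. The forecaster reasoned that the breaking bond was benzylic and comparatively weak. It expected delocalisation into the phenyl ring to stabilise the partial cleavage and to lower the barrier a little. The forecaster thought the two sides would be close in energy, with the product mildly favoured by the conjugation of its new double bond with the ring. It expected H9 to stand roughly midway between C9 and C7, with the forming bond slightly longer than the breaking one. It expected a central transition state. It guessed one figure for the barrier and one length for each of the two bonds to H9.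

Now to the calculation. What follows is electronic energy at ωB97M-V/def2-TZVP on geometries from B3LYP-D3(BJ)/def2-SVP in the gas phase wherever nothing else is named, with each barrier counted from the reactant at its lowest located minimum. For the step as a whole the calculation gives a 4.7 kcal/mol reaction energy in electronic energy between the separate, relaxed molecules of the two sides at ωB97M-V/def2-TZVP//B3LYP-D3(BJ)/def2-SVP in the gas phase. The climb comes out as a barrier of 42.1 kcal/mol in electronic energy above the reactant at its lowest located minimum at ωB97M-V/def2-TZVP//B3LYP-D3(BJ)/def2-SVP in the gas phase. The blind forecast of 31.0 kcal/mol for the barrier in electronic energy above the reactant at its lowest located minimum at ωB97M-V/def2-TZVP//B3LYP-D3(BJ)/def2-SVP in the gas phase was 11.1 kcal/mol too low.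

Next, the geometry around the moving hydrogen. For the breaking bond the optimised structures have H9-C9 measuring 1.10 Å at the reactant end of the path and H9-C9 measuring 1.42 Å at the transition state. The forecast of 1.40 Å for H9-C9 was 0.02 Å too short, which counts as a hit. On the forming side the saddle point has H9-C7 measuring 1.47 Å. The forecast of 1.47 Å for H9-C7 was exactly right, which counts as a hit. The path ends with H9-C7 measuring 1.10 Å at the product end of the path. H9-C9 at the transition state, 1.42 Å, is shorter than H9-C7, 1.47 Å.

By bond order is meant the Wiberg bond order in the IAO basis, by charge the IAO charge, at B3LYP-D3(BJ)/def2-SVP. The moving atom goes from H9 with a charge of 0.15 e at the reactant end of the path to H9 with a charge of 0.15 e at the transition state. The carbon it leaves goes from C9 with a charge of -0.25 e at the reactant end of the path to C9 with a charge of -0.21 e at the transition state. The carbon it reaches goes from C7 with a charge of -0.15 e at the reactant end of the path to C7 with a charge of -0.21 e at the transition state.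

The bonds to hydrogen at the saddle point stand at H9-C7 with a bond order of 0.42 and H9-C9 with a bond order of 0.46. The chain there has C9-C1 with a bond order of 1.33 and C1-C5 with a bond order of 1.37, and further on C5-C2 with a bond order of 1.52 and C2-C7 with a bond order of 1.29. Along the path the bonds change in one stage, and along the path H9-C9 and H9-C7 change together. H9-C7 has covered 45% of the way to its product bond order at the transition state, and H9-C9 has covered 51% of the way to its product bond order. The two forming and breaking bonds have made 48% of their change in bond order on average, with a synchronicity of 0.94 at the transition state. On the place of the saddle point along the path, the blind forecast that the transition state would be central holds: the saddle point is central.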